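`CC(C)O[C:6]1=[C:7](Cl)[C:9](=[O:8])[C:3](=[O:4])[O:1]1`

A: C6 carries the isopropoxy group and stands in a five-membered ring, bonded to the ring oxygen O1. Chlorine stands on C7, next to C6. C9 and C3 are two adjacent carbonyl carbons, with O8 on C9 and O4 on C3, and C3 is bonded to O1.

B: Show me the step as drawn.

A: `CC(C)O[C:6]1=[C:7](Cl)[C:9](=[O:8])[C:3](=[O:4])[O:1]1>>CC(C)O[C:6]([C:7](Cl)=[C:9]=[O:8])=[O:1].[C-:3]#[O+:4]`

B: What changes?

A: O1-C3 and C3-C9 break, and C3 leaves with O4 as carbon monoxide. The ring opens to a chain with an ester group at C6 and a ketene at C9.

A: As drawn, from left to right, this step is a loss of carbon monoxide from a furan-2,3-dione to an alpha-oxoketene.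

B: What would one expect for the height, from the structures alone?

A: The forecaster reasoned that the bond between two adjacent carbonyl carbons should be weak. It reasoned that the isopropoxy oxygen should help the transition state by pushing electrons toward O1. Chlorine on C7 was thought to take up negative charge. The forecaster thought that conjugation of the ketene with the ester should help as well. The forecaster expected poor overlap in the departing carbon monoxide to hold the barrier up.

B: And the energy of the whole step?

A: The forecaster expected the step to be uphill in electronic energy. It reasoned that two ring bonds would be traded for the triple bond of carbon monoxide, a ketene and an extra carbonyl pi bond. The forecaster thought the ketene would cost energy, and that opening the ring and conjugation with the ester and the alkoxy donor would pay part of it back.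

B: How high does the saddle point come out?

A: What follows is electronic energy at ωB97M-V/def2-TZVP on geometries from B3LYP-D3(BJ)/def2-SVP in the gas phase wherever nothing else is named, with each barrier counted from the reactant at its lowest located minimum. For this step the calculation finds a barrier in electronic energy above the reactant at its lowest located minimum at ωB97M-V/def2-TZVP//B3LYP-D3(BJ)/def2-SVP in the gas phase that comes to 19.4 kcal/mol. The blind forecast of 31.0 kcal/mol for the barrier in electronic energy above the reactant at its lowest located minimum at ωB97M-V/def2-TZVP//B3LYP-D3(BJ)/def2-SVP in the gas phase came out 11.6 kcal/mol too high.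

B: What do the vibrations add?

A: The first correction brings a barrier in electronic energy with zero-point energy above the reactant at its lowest located minimum at ωB97M-V/def2-TZVP//B3LYP-D3(BJ)/def2-SVP in the gas phase that comes to 16.7 kcal/mol.

B: And the next kinds of energy?

A: Next comes a barrier in enthalpy above the reactant at its lowest located minimum at ωB97M-V/def2-TZVP//B3LYP-D3(BJ)/def2-SVP in the gas phase that comes to 17.4 kcal/mol. Then the step shows a barrier in free energy (harmonic, 1 atm) above the reactant at its lowest located minimum at ωB97M-V/def2-TZVP//B3LYP-D3(BJ)/def2-SVP in the gas phase that comes to 15.4 kcal/mol.

B: What does the treatment after Grimme do?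

A: It gives each vibration an entropy between that of a harmonic oscillator and that of a free rotor, the softer the vibration the closer to the rotor, while zero-point energy and enthalpy stay harmonic.

B: What does it yield here?

A: That treatment yields a barrier in free energy (low modes after Grimme, 1 atm) above the reactant at its lowest located minimum at ωB97M-V/def2-TZVP//B3LYP-D3(BJ)/def2-SVP in the gas phase that comes to 15.8 kcal/mol. In the other standard state the step has a barrier in free energy (low modes after Grimme, 1 M) above the reactant at its lowest located minimum at ωB97M-V/def2-TZVP//B3LYP-D3(BJ)/def2-SVP in the gas phase that comes to 15.8 kcal/mol. The harmonic treatment there has a barrier in free energy (harmonic, 1 M) above the reactant at its lowest located minimum at ωB97M-V/def2-TZVP//B3LYP-D3(BJ)/def2-SVP in the gas phase that comes to 15.4 kcal/mol.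

B: From where is all of this counted?

A: So far from the reactant at its lowest located minimum. The path has a reactant end of its own. The calculation has a barrier in electronic energy above the minimum at the reactant end of the path at ωB97M-V/def2-TZVP//B3LYP-D3(BJ)/def2-SVP in the gas phase that comes to 20.5 kcal/mol.

B: Where does the step lead?

A: Now the products. The blind forecast of 7.0 kcal/mol for the reaction energy in electronic energy between the separate, relaxed molecules of the two sides at ωB97M-V/def2-TZVP//B3LYP-D3(BJ)/def2-SVP in the gas phase came out 0.9 kcal/mol too high, which counts as a hit. The step shows a reaction energy in electronic energy between the separate, relaxed molecules of the two sides at ωB97M-V/def2-TZVP//B3LYP-D3(BJ)/def2-SVP in the gas phase that comes to 6.1 kcal/mol. Its path shows a reaction energy in electronic energy between the minima at the two ends of the path at ωB97M-V/def2-TZVP//B3LYP-D3(BJ)/def2-SVP in the gas phase that comes to 5.6 kcal/mol. That path also shows a reaction energy in electronic energy between the minima at the two ends of the path at B3LYP-D3(BJ)/def2-SVP in the gas phase that comes to 11.5 kcal/mol.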